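How high is the barrier of the step `O=C1CC[N+:4](=[CH2:5])[N-:9]1.C[C:6]#[C:7]c1c(F)c(F)c(F)c(F)c1F>>C[C:6]1=[C:7](c2c(F)c(F)c(F)c(F)c2F)[CH2:5][N:4]2CCC(=O)[N:9]21` at each level of theory applied to one set of optimised structures?

Two bonds form, C5-C7 and N9-C6. C5-N4 drops to a single bond, and the triple bond C7-C6 drops to a double bond. On the left, C5 is the methylene end on the positively charged N4, and N9 carries the negative formal charge next to the carbonyl group. In the alkyne, C6 bears the methyl group and C7 the pentafluorophenyl ring. The product is neutral and has two five-membered rings that share the nitrogen-nitrogen bond.

As drawn, from left to right, this step is a 1,3-dipolar cycloaddition of an azomethine imine to an alkyne.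

The saddle point and the minima on both sides were optimised at B3LYP-D3(BJ)/def2-SVP in gas phase, and every other level is a single point on those structures. How high is the barrier at the level of the geometry? What does each single point give? What reaction energy goes with each level, and by how much does each barrier differ from the one at the level of the geometry?

Energies are given in electronic energy at B3LYP-D3(BJ)/def2-SVP in the gas phase and a barrier is counted from the complex of the two partners, unless something else is named. The step has a barrier of 16.2 kcal/mol above the complex of the two partners, in electronic energy at B3LYP-D3(BJ)/def2-SVP in the gas phase. The first single point gives a barrier of 17.4 kcal/mol above the complex of the two partners, in electronic energy at B3LYP/6-31G(d)//B3LYP-D3(BJ)/def2-SVP in the gas phase. The second, with another functional and another basis set, brings a barrier of 15.0 kcal/mol above the complex of the two partners, in electronic energy at PBE0-D3(BJ)/def2-TZVP//B3LYP-D3(BJ)/def2-SVP in the gas phase. Three levels of one further functional remain, taken basis set by basis set. The first of these has a barrier of 17.1 kcal/mol above the complex of the two partners, in electronic energy at ωB97X-D/def2-SVP//B3LYP-D3(BJ)/def2-SVP in the gas phase. Its second basis set brings a barrier of 18.0 kcal/mol above the complex of the two partners, in electronic energy at ωB97X-D/6-311+G(d,p)//B3LYP-D3(BJ)/def2-SVP in the gas phase. Its third comes to a barrier of 19.0 kcal/mol above the complex of the two partners, in electronic energy at ωB97X-D/def2-TZVP//B3LYP-D3(BJ)/def2-SVP in the gas phase.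

Now the reaction energies, in the same order. The step carries a -48.8 kcal/mol reaction energy between the minima at the two ends of the path, in electronic energy at B3LYP-D3(BJ)/def2-SVP in the gas phase. The first single point has a -46.4 kcal/mol reaction energy between the minima at the two ends of the path, in electronic energy at B3LYP/6-31G(d)//B3LYP-D3(BJ)/def2-SVP in the gas phase. The second brings a -53.1 kcal/mol reaction energy between the minima at the two ends of the path, in electronic energy at PBE0-D3(BJ)/def2-TZVP//B3LYP-D3(BJ)/def2-SVP in the gas phase. The three remaining levels give, in turn, a -56.9 kcal/mol reaction energy between the minima at the two ends of the path, in electronic energy at ωB97X-D/def2-SVP//B3LYP-D3(BJ)/def2-SVP in the gas phase. Then comes a -50.8 kcal/mol reaction energy between the minima at the two ends of the path, in electronic energy at ωB97X-D/6-311+G(d,p)//B3LYP-D3(BJ)/def2-SVP in the gas phase. The series closes with a -50.0 kcal/mol reaction energy between the minima at the two ends of the path, in electronic energy at ωB97X-D/def2-TZVP//B3LYP-D3(BJ)/def2-SVP in the gas phase.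

The shifts of the barrier remain, again in the same order. For the first single point, set against B3LYP-D3(BJ)/def2-SVP, B3LYP/6-31G(d)//B3LYP-D3(BJ)/def2-SVP raises the barrier, counted from the complex of the two partners, by 1.2 kcal/mol; both barriers are in electronic energy in the gas phase. For the second, set against B3LYP-D3(BJ)/def2-SVP, PBE0-D3(BJ)/def2-TZVP//B3LYP-D3(BJ)/def2-SVP lowers the barrier, counted from the complex of the two partners, by 1.2 kcal/mol; both barriers are in electronic energy in the gas phase. With the third, set against B3LYP-D3(BJ)/def2-SVP, ωB97X-D/def2-SVP//B3LYP-D3(BJ)/def2-SVP moves the barrier, counted from the complex of the two partners, by 0.9 kcal/mol: the two values count as about the same; both barriers are in electronic energy in the gas phase. With the fourth, set against B3LYP-D3(BJ)/def2-SVP, ωB97X-D/6-311+G(d,p)//B3LYP-D3(BJ)/def2-SVP raises the barrier, counted from the complex of the two partners, by 1.8 kcal/mol; both barriers are in electronic energy in the gas phase. For the fifth and final single point, set against B3LYP-D3(BJ)/def2-SVP, ωB97X-D/def2-TZVP//B3LYP-D3(BJ)/def2-SVP raises the barrier, counted from the complex of the two partners, by 2.8 kcal/mol; both barriers are in electronic energy in the gas phase.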